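Notes to self, structures in front of me: `CO[C:6]1=[N:2][C@@H:8](c2ccncc2)[CH2:4]1>>CO[C:6](/[N:2]=[CH:8]\c1ccncc1)=[CH2:4]`.

Start with what sits where. C6 carries a methoxy group through its oxygen, and that is the sole substituent on C6 in both structures. C8 carries a pyridine ring, attached through the ring carbon opposite the pyridine nitrogen, plus one hydrogen. C4 is a methylene in the reactant and a methylene end in the product: two hydrogens on it in both drawings, and no other group. N2 bears no substituent, just its two neighbours, C6 and C8.

The reactant holds a four-membered ring with one nitrogen in it. Walking around that ring: C6, N2, C8, C4, and back to C6. C8 is a stereocentre in the reactant, drawn with a defined configuration.

As drawn, from left to right, this step is a four-electron ring opening of a 1-azetine.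

Now the bookkeeping, read straight from the two drawings. In the reactant, the double bond of the ring lies between C6 and N2, and the other three ring bonds are drawn single. C4-C8 breaks. It is the one connection between atoms that is lost, and no new connection appears anywhere. The other three ring bonds all survive as connections and change their order instead. C4-C6 rises to a double bond. N2-C8 rises to a double bond. C6-N2 drops to a single bond.

What comes out is an open chain running C4, C6, N2, C8, with a double bond at each end of the chain and a single bond in the middle. The methoxy group now sits on a carbon of a carbon-carbon double bond, at C6. The pyridine ring now sits on the imine carbon, C8, which keeps its one hydrogen, and the stereocentre of the reactant is gone. No hydrogen moves anywhere in this step. Reactant and product are isomers, both neutral, with no formal charges in either drawing. The pyridine ring and the methoxy group come through with their own bonds unchanged.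

Counted from the minimum at the reactant end of the path, the energies are electronic, at B3LYP-D3(BJ)/def2-SVP in the gas phase; how far a bond has come is measured by the share made of its change in Wiberg bond order from end to end of the path.

The step has a barrier of 36.6 kcal/mol and a reaction energy of +6.2 kcal/mol.

The saddle point in numbers: C4-C8 2.22 Å (bond order 0.49).

At the saddle point the breaking bond has come 51% of its way; its class, 284 steps computed alike, has a median of 46%, with eight of ten from 44% to 50%: this step lies at the upper edge of that span, within a point of its end.

Up to a reaction energy of -6.2 kcal/mol, their median, these steps make up the more downhill half, with saddle points at a median of 45%; the other half at 47%: in this class the bonds have come less far at the saddle points of the more downhill steps; this step is of the less downhill half.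

Three classes computed alike, in the order of their median reaction energies, each with that median and with the median of how far the bonds have come at its saddle points: 196 steps of the kind a retro-Diels-Alder loss of dinitrogen from the bicyclic adduct of an azine and an alkene: -35.2 kcal/mol, 39%; 37 steps of the kind a transfer of two hydrogens from formic acid to an imine, drawn as one step: -17.3 kcal/mol, 50%; this step's own class, 284 steps: -6.2 kcal/mol, 46%.

On a next step of this step's class allow for 4 points to either side of the class's median: eight of ten or more of its steps lie within that; less far the more downhill that next step is.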